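In `c1cc([C:6]2=[CH:5][CH2:7]O[CH2:3]2)ccn1>>c1cc(-[c:6]2[cH:5][cH:7]o[cH:3]2)ccn1.[H][H]`, the bond to be made is H3-H7, and the bonds to be broken are H3-C3 and C7-H7. The step drawn here, read from left to right, is a loss of dihydrogen from a five-membered ring (a 1,4-elimination across the ring). The left side is one molecule, `[CH:5]1=[C:6](c2ccncc2)[CH2:3]O[CH2:7]1`: a five-membered ring of four carbons and one oxygen, with one carbon-carbon double bond in it, between C6 and C5, and a pyridine ring attached to it. The right side is two molecules. One is `c1cc(-[c:6]2[cH:5][cH:7]o[cH:3]2)ccn1`, a furan ring that carries a pyridine ring; the other is `[H][H]`, dihydrogen. Every species is neutral as drawn, with no formal charge. Written with localised double bonds, the furan ring shows three further changes. C3-C6 rises to a double bond. C5-C7 rises to a double bond. C6-C5 drops to a single bond. C3 and C7 are the two methylene carbons of the starting ring, with the ring oxygen between them, and each bears an unnamed hydrogen beside H3 or H7. Of the two carbons of the double bond, C6 carries the pyridine ring, joined through the ring carbon opposite the pyridine nitrogen, and C5 carries a hydrogen. C3 stands next to C6 and C7 next to C5, so the two carbons that lose hydrogen are different as drawn. Both reaction energies are differences between the separate, relaxed molecules of the two sides, product side less reactant side; the geometries, the harmonic frequencies and the energies all come from one level, B3LYP-D3(BJ)/def2-SVP in the gas phase; the class is one in which one molecule becomes two. For this step the calculation gives a reaction energy of 13.3 kcal/mol in electronic energy and of 5.7 kcal/mol with zero-point energy: its correction is -7.6 kcal/mol. Zero-point energy is what vibrations hold even at absolute zero; two molecules made from one have fewer vibrations together than the one had. Leaving the class aside and counting all 8,144 computed steps in which one molecule becomes two, none larger than 24 non-hydrogen atoms, the correction has a median of -3.8 kcal/mol, and four in five lie between -5.0 kcal/mol and -2.4 kcal/mol; for any such step of a class not counted here: take 3.8 kcal/mol off its electronic reaction energy; margin 1.4 kcal/mol. Among 210 counted steps of this class the median correction is -7.7 kcal/mol; -8.9 kcal/mol to -7.6 kcal/mol holds four in five; this step lies at the upper end of that range. Knowing the class sharpens the estimate: take 7.7 kcal/mol off the electronic reaction energy of a further step to reach the one with zero-point energy, margin 1.2 kcal/mol, as far as that range reaches from the median; the margins told here describe the correction's spread, not the reaction energy's accuracy. The coarser rule, worked on this step, gives 9.5 kcal/mol where the calculation has 5.7 kcal/mol: 3.8 kcal/mol apart, outside the coarser rule's margin of 1.4 kcal/mol. The class's rule on this step: 13.3 kcal/mol less 7.7 kcal/mol gives 5.6 kcal/mol, 0.1 kcal/mol from the computed 5.7 kcal/mol, inside the class's margin of 1.2 kcal/mol; here the class's rule comes nearer.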